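`C[CH:5](CN(N)[C:8](O)=[O:9])[OH:6]`

Four bonds to sort out. C8-H5 forms and O9-H6 forms. C5-H5 breaks and O6-H6 breaks. I write the step down: `C[CH:5](CN(N)[C:8](O)=[O:9])[OH:6]>>C[C:5](CN(N)[CH:8](O)[OH:9])=[O:6]`.

I read the reactant, `C[CH:5]([OH:6])CN(N)[C:8](=[O:9])O`. C5 is a carbinol carbon. It carries a methyl group, a methylene group, H5 and the hydroxyl oxygen O6, and O6 holds H6. The methylene group is bonded to a nitrogen. That nitrogen carries an amino group and C8. C8 is a carbonyl carbon with a hydroxyl group of its own and the doubly bonded O9.

Now the product, `C[C:5](=[O:6])CN(N)[CH:8](O)[OH:9]`. C5-O6 rises to a double bond, so C5 is a ketone carbon. C8-O9 drops to a single bond. C8 holds the former H5 and two hydroxyl groups, one of them built from O9 and H6. Both hydrogens change sides within one molecule.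

I count the ring of reacting atoms: C5, H5, C8, O9, H6, O6. Six atoms. I commit to that.

What is open? Which hydrogen sits closer to its new partner at the saddle point? How far has each of the four bonds come? Does H5 carry charge there?

Geometry comes next. The calculation gives lengths of 1.44 Å for C8-H5 and 1.07 Å for O9-H6 and 1.39 Å for C5-H5 and 1.43 Å for O6-H6 at the transition state.

For how far each bond has come I need a yardstick: charges are IAO charges and bond orders are Wiberg bond orders in the IAO basis, at B3LYP-D3(BJ)/def2-SVP on the data set's geometries. On the hydrogen between the two oxygens: O9-H6 has made 73% of its change in bond order at the transition state, and O6-H6 has made 73% of its change in bond order. On the hydrogen between the two carbons: C8-H5 has made 45% of its change in bond order, and C5-H5 has made 50% of its change in bond order. I set the two new bonds side by side: O9-H6 is further along than C8-H5 at the transition state. The two bonds between carbon and oxygen are next; the calculation gives a bond order of 1.39 for C5-O6 at the transition state and a bond order of 1.21 for C8-O9.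

What of the charge on the hydrogens? The calculation gives H5 with a charge of 0.01 e and H6 with a charge of 0.34 e.

Which side does the saddle point look like? Over all four bonds, the four forming and breaking bonds have made 60% of their change in bond order on average, and the transition state is late.

Now the energies. A convention comes in here: what follows is electronic energy at B3LYP-D3/TZVP in the gas phase wherever nothing else is named, with each barrier counted from the reactant as the data set optimised it on its own. Bond orders and charges are ours, at B3LYP-D3(BJ)/def2-SVP on the geometries of the RGD1 data set; the energies are that set's own, at B3LYP-D3/TZVP; the set assigned the saddle point to this reaction with a trained classifier, and it reports no path followed from it at a DFT level.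

How high is the climb? The calculation gives a barrier in electronic energy at B3LYP-D3/TZVP in the gas phase (above the reactant as the data set optimised it on its own) that comes to 62.0 kcal/mol.

How do the two sides compare? The calculation gives a 19.8 kcal/mol reaction energy in electronic energy at B3LYP-D3/TZVP in the gas phase (between the molecules of the two sides, each as the data set optimised it on its own).

And the way back? The calculation gives a reverse barrier in electronic energy at B3LYP-D3/TZVP in the gas phase (above the product as the data set optimised it on its own) that comes to 42.2 kcal/mol.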